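Start with what is drawn. The shared partner is `CC(=O)/[C:8](C)=[S+:4]/[O-:6]`: C8 carries a methyl and an acetyl group and is double-bonded to S4, and S4 carries O6. The other partner is a terminal alkyne, `FC(F)(F)C[C:9]#[CH:2]` in the trifluoromethyl member and `c1coc(C[C:9]#[CH:2])n1` in the oxazol-2-yl member. C2 carries a hydrogen, and C9 carries a methylene. The varied group hangs on that methylene, so it sits on no reacting atom: it is one carbon removed from C9. The groups on C8, S4, O6 and C2 stay untouched by the swap.

The reaction as drawn: `CC(=O)/[C:8](C)=[S+:4]/[O-:6].FC(F)(F)C[C:9]#[CH:2]>>CC(=O)[C@:8]1(C)[S:4][O:6][CH:2]=[C:9]1CC(F)(F)F`. Two bonds form, C8-C9 and O6-C2, and a five-membered ring closes through C8, S4, O6, C2 and C9. C8-S4 drops to a single bond, and C2-C9 drops from a triple to a double bond.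

Open questions for a swap at this distance. How high is each barrier? How far has each new bond come at the saddle point? Does C9 feel the change in its charge? Where does each member end up?

Energies now. The setting, unless another is named: electronic energy, ωB97M-V/def2-TZVP//B3LYP-D3(BJ)/def2-SVP, the gas phase, with a barrier measured from the separated molecules. For the barrier, going from the trifluoromethyl member to the oxazol-2-yl member lowers the barrier in electronic energy above the separated molecules at ωB97M-V/def2-TZVP//B3LYP-D3(BJ)/def2-SVP in the gas phase by 1.1 kcal/mol, from 24.4 kcal/mol to 23.3 kcal/mol.

On to each transition state. The bond orders are of Wiberg's kind, in the IAO basis and the charges are IAO charges, at B3LYP-D3(BJ)/def2-SVP. C8-C9 is the new bond at the carbon bearing the methylene, and O6-C2 is the one at the alkyne's terminal carbon, so take them as a pair. O6-C2 and C8-C9 are about equally far along at the transition state of the trifluoromethyl member. Then the other member: at the transition state of the oxazol-2-yl member, O6-C2 and C8-C9 are about equally far along. Placed on the whole path, the transition state is early in both members.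

What about the remaining atoms? The two members are about the same in the share of its change in bond order that C8-C9 has made, the share of its change in bond order that O6-C2 has made, the charge on C8, the charge on O6 and the charge on C2, all at the transition state. C9 stands outside that list, so look at it member by member. The calculation has a charge of -0.08 e on C9 at the transition state of the trifluoromethyl member, beside a charge of -0.06 e on C9 at the transition state of the oxazol-2-yl member.

The products are `CC(=O)[C@]1(C)SOC=C1CC(F)(F)F` and `CC(=O)[C@]1(C)SOC=C1Cc1ncco1`. For the end of the step, the reaction energy in electronic energy between the separate, relaxed molecules of the two sides at ωB97M-V/def2-TZVP//B3LYP-D3(BJ)/def2-SVP in the gas phase for the oxazol-2-yl member, -51.5 kcal/mol, is lower than that for the trifluoromethyl member, -49.2 kcal/mol.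

How far does the gap in barriers hang on the method? Back to the two barriers, now from the method of the geometries: the barrier in electronic energy above the separated molecules at B3LYP-D3(BJ)/def2-SVP in the gas phase for the oxazol-2-yl member, 11.7 kcal/mol, is lower than that for the trifluoromethyl member, 12.9 kcal/mol.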